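The forecaster could see the drawn structures, the list of bonds that change and the method to be used; it could see no energy, no length and no bond order. The reactants are the aldehyde `C[CH:1]=[O:3]` and the enol `C[C:2]([OH:4])=[C:6](C)C`, and the single product is `C[CH:1]([OH:3])[C:6](C)(C)[C:2](C)=[O:4]`. Between the reactant picture and the product picture C6-C1 forms, H4-O3 forms and O4-H4 breaks. In the drawn structures C2-C6 drops to a single bond, C2-O4 rises to a double bond and C1-O3 drops to a single bond. The reacting atoms C1, O3, H4, O4, C2 and C6 make up a ring of six atoms at the transition state.

The forecaster reasoned that the oxygen lone pair and the two methyl groups on C6 make the enol carbon a strong nucleophile. It reasoned that the tightening contact of H4 with O3 would activate the aldehyde, so that charge should be compensated inside the ring. Barriers of neutral enol additions were thought to be small. The forecaster argued that attraction between the two separate reactants would bring the number down further. It thought as well that the functional should underestimate barriers that involve proton transfer. From these points a low barrier was expected. The forecaster judged that turning an enol into a ketone while a carbon-carbon bond is made should release much energy, and it inferred that the transition state would lie on the reactant side. For the geometry the forecaster pictured a carbon-carbon distance that would still be long. It expected H4 to sit mostly on O4, with the oxygen-hydrogen bond only moderately stretched. On both counts the forecaster concluded that the transition state should be early.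

Bond orders (Wiberg, IAO basis) and IAO charges are ours, at B3LYP-D3(BJ)/def2-SVP on the geometries of the RGD1 data set. The saddle point and the energies are that set's own: electronic energies at B3LYP-D3/TZVP in the gas phase, each side as the set optimised it, each molecule on its own. The set assigned the saddle point to this reaction with a trained classifier, and it reports no path followed from it at a DFT level.

The geometry of the six-membered ring comes before the energies. For the new carbon-carbon bond the optimised saddle point has a C6-C1 distance of 2.10 Å at the transition state. On this distance, the forecast of 2.05 Å for C6-C1 was 0.05 Å too short, which counts as a hit. The hydrogen H4 lies between its two oxygen atoms, and toward its original partner the structure shows an O4-H4 distance of 1.14 Å. The forecast of 1.10 Å for O4-H4 was 0.04 Å too short, which counts as a hit. For the two bonds to H4 set side by side, H4-O3 at the transition state, 1.28 Å, is longer than O4-H4, 1.14 Å. The bond orders give each bond its share of change: C6-C1 stands at 45% of its change in bond order at the transition state, H4-O3 stands at 45% of its change in bond order, and O4-H4 stands at 45% of its change in bond order. The same analysis yields a synchronicity of 1.00 at the transition state. As to where the saddle point stands between the two sides, the blind forecast that the transition state would be early does not hold: the saddle point is central.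

The energies complete the account. The calculation gives a -23.5 kcal/mol reaction energy. The way back from the hydroxy ketone has a 31.2 kcal/mol reverse barrier above the product. In the forward direction the computed result is a 7.7 kcal/mol barrier above the separate reactants. Regarding that height, the blind forecast of 6.0 kcal/mol for the barrier was 1.7 kcal/mol too low, which counts as a hit.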